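The forecaster could see the structures and the bonds that change, and it could see no number of the calculation. The reaction as drawn is `COc1c(OC)cc(/C=C/C(c2[c:3](nc3sc(C)nn32)[Cl:8])=O)cc1OC.c1[n-:2]ccc1>>s1c2n[c:3](c(C(=O)/C=C/c3cc(c(c(OC)c3)OC)OC)n2nc1C)-[n:2]1cccc1.[Cl-:8]`.

In kind, the step is an attack by an anion on a halogen-bearing aromatic carbon.

The substrate carries chlorine on C3, and the pyrrolide carries its negative charge on N2. C3-N2 forms and C3-Cl8 breaks.

How ready should C3 be for attack? The forecaster reasoned that this carbon would be activated in three ways. It pictured a neighbouring ring nitrogen, the enone carbonyl on the next ring carbon and the fused thiadiazole ring all pulling density away. It expected the incoming charge to flow onto the ring nitrogen and the carbonyl oxygen.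

What should hold the reaction back? The forecaster thought a five-membered heteroaromatic ring would accept addition less readily than a nitroarene. It judged the pyrrolide to be only a moderate nucleophile, since its charge would be spread around its ring. It argued that the attraction between the two partners would be present from the beginning, so that the barrier would be a real intrinsic one. It expected the cost to come from disturbing the ring and bending the chlorine aside.

What should the transition state look like? The forecaster reasoned that chloride would leave easily. It expected any addition intermediate to be shallow or absent. It pictured a single transition state with the carbon-nitrogen bond close to formed and the carbon-chlorine bond clearly stretched but unbroken.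

Now the calculation. OrbMol v2 (a neural network potential) yielded the energies and geometries. The scale is gas-phase free energy (Grimme's treatment of low modes, 1 atm and 298 K), from the complex of both partners.

How large is the barrier? The calculation shows a barrier of 15.5 kcal/mol. The blind guess of 15.0 kcal/mol for the barrier ended up 0.5 kcal/mol too low. The barrier counts from one arrangement and conformer of the partners, and a lower one is not ruled out.

What of the overall energy change? The two sides of the step differ by a reaction energy of -35.3 kcal/mol from the first minimum to the last, the products staying together as one complex.

What does the transition state look like? Bond orders (Wiberg) and charges were taken from GFN2-xTB. The pyrrolide has given up electron density at the transition state, and the substrate has taken up electron density at the transition state.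

Take the new bond. The optimised product has C3-N2 measuring 1.40 Å at the path's product end. Beside it stand a C3-N2 bond order of 0.37 in the transition state and a C3-N2 distance of 2.04 Å in the transition structure. The guess of 1.85 Å for C3-N2 came out 0.19 Å too short.

The bond to chlorine remains. The reactant shows C3-Cl8 of length 1.71 Å at the path's reactant end. Set against this are a C3-Cl8 bond order of 0.94 in the transition state and a C3-Cl8 distance of 1.76 Å at the saddle. The forecast of 2.05 Å for C3-Cl8 ended up 0.29 Å too long. The potential was built to copy ωB97M-V/def2-TZVPD. The energy of the saddle point was lowered by three tenths of a kcal/mol, to match DFT on similar steps.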